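`C[N+:5]([B-:6](F)(F)[CH2:9][CH:3]=[CH2:4])=[C:8](C)C>>C[N:5]([B:6](F)F)[C:8](C)(C)[CH2:4][CH:3]=[CH2:9]`

`C[C:8](C)=[N+:5](C1CC1)[B-:6](F)(F)[CH2:9][CH:3]=[CH2:4]>>C[C:8](C)([CH2:4][CH:3]=[CH2:9])[N:5](C1CC1)[B:6](F)F`

Taken from left to right as drawn, each of the two reactions is a transfer of the allyl group from boron to the imine carbon within the adduct of an allylborane with an imine, over a ring of six, giving an aminoborane.

The methyl member and the cyclopropyl member share the same reacting frame. On the left-hand side of each stands a single molecule with two formal charges: the positive one on N5 and the negative one on B6, and these two atoms are bonded to each other. B6 bears two fluorine atoms and an allyl chain, attached through C9, with its double bond between C3 and C4. N5 is double-bonded to C8, and C8 bears two methyl groups. On the right-hand side of each stands a single aminoborane, and N5 and B6 carry no formal charge there. The new bond on that side is C4-C8, and C9-B6 is lost. C3-C9 rises to a double bond, C4-C3 drops to a single bond, and N5-C8 drops to a single bond. C8 now bears the allyl chain through C4, and B6 has three neighbours: two fluorine atoms and N5. The one group changed is the substituent on N5, a methyl group in the methyl member and a cyclopropyl group in the cyclopropyl member. On both sides of each reaction it sits directly on N5, an atom whose bonds change, and next to C8 and B6.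

Lower means more negative or less positive, and a lower member is named only where the two differ by more than 1.0 kcal/mol; right-hand side less left-hand side, taken between the reactant and the product, each at its lowest located minimum: that is either member's reaction energy; gas phase and electronic energy are common to the four reaction energies; structures are not part of the comparison: reactants and products are those optimised at B3LYP-D3(BJ)/def2-SVP for both levels.

For the reaction energy at M06-2X/def2-TZVP the calculation returns -15.3 kcal/mol for the methyl member and -17.1 kcal/mol for the cyclopropyl member; the two differ by 1.8 kcal/mol, with the cyclopropyl member the lower.

At ωB97M-V/def2-TZVP the reaction energy of the methyl member is -14.8 kcal/mol and that of the cyclopropyl member -16.5 kcal/mol: a difference of 1.7 kcal/mol, and the cyclopropyl member lies lower.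

The difference, the cyclopropyl member's reaction energy less the methyl member's, is what a formal exchange would cost or give: the cyclopropyl member's reaction forwards together with the methyl member's backwards.

On going from M06-2X/def2-TZVP to ωB97M-V/def2-TZVP the reaction energy of the methyl member shifts by +0.5 kcal/mol, the one of the cyclopropyl member by +0.6 kcal/mol; the difference between the two changes by 0.1 kcal/mol, from -1.8 kcal/mol to -1.7 kcal/mol.

For this class the count runs over 182 pairs, which draw on 134 reactions: 0.2 kcal/mol is the median size of a difference's change, 0.3 kcal/mol that of a reaction energy's shift; in eight pairs out of ten the change is 0.3 kcal/mol or less; of 128 pairs with a lower member at M06-2X/def2-TZVP, that member is still the lower at ωB97M-V/def2-TZVP in 113, the other one in none, and the call is too close in 15; this pair was itself counted for the class.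

If a pair is a new one of this class, take the difference as it stands at M06-2X/def2-TZVP and use that value at ωB97M-V/def2-TZVP: eight pairs out of ten stay within 0.3 kcal/mol; in 113 of the 128 ranked pairs the lower member stays the same; a difference changes by 0.2 kcal/mol in the median, a reaction energy on its own shifts by 0.3 kcal/mol: more, though not twice as much; agreement between the two settings is counted; the accuracy of either level is a separate matter.

This pair's own difference changes by 0.1 kcal/mol between the two settings, within the rule's 0.3 kcal/mol; at M06-2X/def2-TZVP as at ωB97M-V/def2-TZVP, the lower reaction energy belongs to the cyclopropyl member.

How often such an estimate holds was counted on some computed cases of the class; for further cases it may hold less often.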